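`C[Si](C)(C)[C@@H:9]1[C:8](=O)[CH:6]=[C:3]1C(F)(F)F>>C[Si](C)(C)/[CH:9]=[C:3](\C(F)(F)F)[CH:6]=[C:8]=O`

`O=[C:8]1[CH:6]=[C:3](C(F)(F)F)[C@@H:9]1Oc1ccccc1>>O=[C:8]=[CH:6]/[C:3](C(F)(F)F)=[CH:9]/Oc1ccccc1`

The pair shown is made of two reactions of a single class: from left to right as drawn, an electrocyclic ring opening of a cyclobutenone to a vinylketene each time.

The trimethylsilyl member and the phenoxy member have one ring in common on the left-hand side: a four-membered carbocycle with a ring ketone and a trifluoromethyl group. In both, C8 is the carbonyl carbon, C3 carries the trifluoromethyl group, C3 and C6 share the ring double bond, and C9 is the saturated ring carbon, bonded to C8 and C3 and carrying one hydrogen and the group that varies. On the right-hand side of both stands an open chain, a vinylketene, that runs from C9 through C3 and C6 to C8, with the oxygen on C8 as the ketene end. The C8-C9 bond breaks, and the right-hand side has no cyclobutenone ring. C3-C9 rises to a double bond. C8-C6 rises to a double bond. C6-C3 drops to a single bond. The one group changed is the substituent on C9: in the trimethylsilyl member it is the trimethylsilyl group, attached through silicon, and in the phenoxy member the phenoxy group, attached through oxygen. On the left-hand side this group stands directly on an atom whose bonds change, C9, the ring carbon at which C8-C9 ends. On the right-hand side it stands on that same atom, which is now the end of the chain and carries the double bond C3-C9.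

What is compared throughout is the electronic reaction energy at B3LYP-D3(BJ)/def2-SVP; reactants and products keep their gas-phase structures, and the solvent model is applied to these in a single-point calculation; reaction energies are ranked with their signs, the more negative being the lower, and not ranked at 1.0 kcal/mol or less apart; a reaction energy is, for both members, the difference between the reactant and the product, each at its lowest located minimum, left-hand side subtracted from right-hand side. In the gas phase the reaction energy of the trimethylsilyl member is -3.6 kcal/mol and that of the phenoxy member -7.1 kcal/mol, so that the phenoxy member lies 3.5 kcal/mol lower. In a conductor-like polarizable continuum model of toluene, -2.9 kcal/mol is computed as the reaction energy of the trimethylsilyl member, -6.9 kcal/mol as that of the phenoxy member, so that the phenoxy member lies 4.0 kcal/mol lower. Subtracting the trimethylsilyl member's reaction energy from the phenoxy member's gives the energy of a formal exchange: the phenoxy member's reaction forwards, the trimethylsilyl member's backwards. On going from the gas phase to the conductor-like model of toluene the reaction energy of the trimethylsilyl member shifts by +0.7 kcal/mol, the one of the phenoxy member by +0.2 kcal/mol; that takes the difference from -3.5 kcal/mol to -4.0 kcal/mol: a change of 0.5 kcal/mol. The count for this class covers 275 pairs built from 256 reactions: signs aside, the median is 1.0 kcal/mol for a reaction energy's shift and 0.3 kcal/mol for a difference's change, and 0.5 kcal/mol bounds the change in eight pairs out of ten; ranking is possible in the gas phase for 198 pairs: in the conductor-like model of toluene the ranking comes out the same in 188, opposite in none, too close to call in 10; this pair was itself counted. If the pair is a new one of this class, the difference in the conductor-like model of toluene can be put equal to the one in the gas phase, a rule that is off by 0.5 kcal/mol or less eight times out of ten; the lower member stays the lower in 188 of 198 pairs that can be ranked; single reaction energies are shifted at least twice as much, 1.0 kcal/mol against 0.3 kcal/mol in the median; what is measured is the change of medium, not the error of the continuum model. This pair: a change of 0.5 kcal/mol in the difference, within the 0.5 kcal/mol that covers eight pairs in ten; the ranking is the same both times: the phenoxy member lies lower in the gas phase and in the conductor-like model of toluene.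

How often such an estimate holds was counted on some computed cases of the class; for further cases it may hold less often.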